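`[CH:1]#[N+:5][S-:4].CN(c1ccccc1)[C:9]#[N:2]`

Which bonds have to be made and which broken between C1, N2, S4 and C9? Read them off the reaction as drawn: `[CH:1]#[N+:5][S-:4].CN(c1ccccc1)[C:9]#[N:2]>>CN(c1ccccc1)[c:9]1[s:4][n:5][cH:1][n:2]1`. As drawn, from left to right, this step is a 1,3-dipolar cycloaddition of a nitrile sulfide to a nitrile. Start on the left. One molecule is the nitrile sulfide: C1 carries one hydrogen and a triple bond to N5, and N5 is joined to S4. Where are the formal charges? Plus on N5, minus on S4. The other molecule is the nitrile: C9 has a triple bond to N2, and its remaining bond goes to an amine nitrogen bearing a methyl group and a phenyl group. N2 has no further partner. Now look at the right side. You have one neutral molecule, a thiadiazole with a five-membered ring. Its ring runs C9, S4, N5, C1, N2 and back to C9. What is new? C1-N2 forms, and S4-C9 forms. What is gone? No atom leaves its partner, and no connection breaks. Write the ring with alternating bonds and you see C1-N5 drawn double where it was triple, and N2-C9 drawn double where it was triple. The formal charges on N5 and S4 are gone as well. By reaction energy is meant the difference between the separate, relaxed molecules of the two sides; the geometries come from B3LYP-D3(BJ)/def2-SVP and stay the same at both levels; the comparison is of electronic energies in the gas phase. From M06-2X/def2-TZVP to ωB97M-V/def2-TZVP this step's reaction energy goes from -60.3 kcal/mol to -65.5 kcal/mol: a shift of -5.2 kcal/mol. Within the class, over 61 counted steps, the shift has a median of -5.0 kcal/mol, eight of ten from -5.6 kcal/mol to -4.2 kcal/mol; this step is among those counted and lies inside that span. For a further step of this class, the reaction energy at ωB97M-V/def2-TZVP is estimated as the one at M06-2X/def2-TZVP less 5.0 kcal/mol, with a margin of 0.8 kcal/mol (how far that span reaches from its median); it is the shift's spread that the margin measures: how near either level comes to the true value is another matter. On this step: -60.3 kcal/mol less 5.0 kcal/mol gives -65.3 kcal/mol, where ωB97M-V/def2-TZVP gives -65.5 kcal/mol; the difference, 0.2 kcal/mol, is inside the margin.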